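`C[Si:8](C)(C)[CH2:4][C:2](c1cccc(C#N)c1)=[O:7]`

What stands on the page before any calculation? Si8 carries three methyl groups and sits on C4, a methylene carbon. C4 is joined to the carbonyl carbon C2, which holds O7 and an aryl ring with a cyano group meta to C2. The reaction as drawn is `C[Si:8](C)(C)[CH2:4][C:2](c1cccc(C#N)c1)=[O:7]>>C[Si:8](C)(C)[O:7][C:2](c1cccc(C#N)c1)=[CH2:4]`. Across the arrow, the Si8-O7 bond forms and the Si8-C4 bond breaks, while C4-C2 rises to a double bond and C2-O7 drops to a single bond. The step drawn here, read from left to right, is a 1,3-shift of a silyl group from carbon to oxygen.

From these structures the forecaster reasoned that the silicon-oxygen bond would be much stronger than the silicon-carbon bond it replaces. The new double bond should compensate reasonably for the lost carbonyl, so the step should be clearly downhill. The forecaster pictured silicon bridging C4 and O7 with five neighbours. That arrangement should cost energy, but silicon's ability to expand its coordination should ease the cost. The forecaster judged that the cyano group would matter little to either number.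

What has to be settled first is the yardstick. Energies are given in electronic energy at ωB97M-V/def2-TZVP//B3LYP-D3(BJ)/def2-SVP in the gas phase, unless something else is named, and a barrier is counted from the reactant at its lowest located minimum. How high does the saddle point stand? The calculation finds a 30.8 kcal/mol barrier in electronic energy above the reactant at its lowest located minimum at ωB97M-V/def2-TZVP//B3LYP-D3(BJ)/def2-SVP in the gas phase. The blind forecast of 26.0 kcal/mol for the barrier in electronic energy above the reactant at its lowest located minimum at ωB97M-V/def2-TZVP//B3LYP-D3(BJ)/def2-SVP in the gas phase came out 4.8 kcal/mol too low.

That figure is bare electronic energy, so what does zero-point energy do to it? The climb then comes to a 29.6 kcal/mol barrier in electronic energy with zero-point energy above the reactant at its lowest located minimum at ωB97M-V/def2-TZVP//B3LYP-D3(BJ)/def2-SVP in the gas phase. What about enthalpy? Here the saddle point stands at a 29.3 kcal/mol barrier in enthalpy above the reactant at its lowest located minimum at ωB97M-V/def2-TZVP//B3LYP-D3(BJ)/def2-SVP in the gas phase. And free energy? The harmonic treatment yields a 30.5 kcal/mol barrier in free energy (harmonic, 1 atm) above the reactant at its lowest located minimum at ωB97M-V/def2-TZVP//B3LYP-D3(BJ)/def2-SVP in the gas phase. How much hangs on the low modes? Their treatment after Grimme yields a 30.1 kcal/mol barrier in free energy (low modes after Grimme, 1 atm) above the reactant at its lowest located minimum at ωB97M-V/def2-TZVP//B3LYP-D3(BJ)/def2-SVP in the gas phase. Going from electronic energy to free energy (low modes after Grimme, 1 atm) at B3LYP-D3(BJ)/def2-SVP in the gas phase moves the barrier, counted from the reactant at its lowest located minimum, by 0.7 kcal/mol, which counts as about the same.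

One convention remains to be checked. The standard state of a free energy for a dissolved species is the reference concentration, fixed by convention, at which that species is counted. On that footing the harmonic treatment has a 30.5 kcal/mol barrier in free energy (harmonic, 1 M) above the reactant at its lowest located minimum at ωB97M-V/def2-TZVP//B3LYP-D3(BJ)/def2-SVP in the gas phase. The Grimme treatment has a 30.1 kcal/mol barrier in free energy (low modes after Grimme, 1 M) above the reactant at its lowest located minimum at ωB97M-V/def2-TZVP//B3LYP-D3(BJ)/def2-SVP in the gas phase.

From where is the count begun? A further zero is the minimum at the reactant end of the path, and from there the calculation has a 30.8 kcal/mol barrier in electronic energy above the minimum at the reactant end of the path at ωB97M-V/def2-TZVP//B3LYP-D3(BJ)/def2-SVP in the gas phase.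

Where does the step lead? The path ends with a reaction energy of -6.9 kcal/mol in electronic energy between the minima at the two ends of the path at B3LYP-D3(BJ)/def2-SVP in the gas phase. It also ends with a reaction energy of -9.3 kcal/mol in electronic energy between the minima at the two ends of the path at ωB97M-V/def2-TZVP//B3LYP-D3(BJ)/def2-SVP in the gas phase. The two sides show a reaction energy of -9.4 kcal/mol in electronic energy between the separate, relaxed molecules of the two sides at ωB97M-V/def2-TZVP//B3LYP-D3(BJ)/def2-SVP in the gas phase. The blind forecast of -13.0 kcal/mol for the reaction energy in electronic energy between the separate, relaxed molecules of the two sides at ωB97M-V/def2-TZVP//B3LYP-D3(BJ)/def2-SVP in the gas phase came out 3.6 kcal/mol too low.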